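What sits on the atoms that have to react in `CC[C:1]#[N+:4][CH2-:8].C[C:2]#[C:5]c1ccc(C#N)cc1>>CC[C:1]1=[N:4][CH2:8][C:5](c2ccc(C#N)cc2)=[C:2]1C`? C1 carries an ethyl group and is bonded to N4, the atom with the formal positive charge. C8, on the other side of N4, is a methylene end with the formal negative charge. In the other reactant, C2 carries a methyl group and C5 carries a para-cyanophenyl group. Two bonds form, C1-C2 and C8-C5. The product as drawn holds a five-membered ring with one nitrogen atom in it. The step drawn here, read from left to right, is a 1,3-dipolar cycloaddition of a nitrile ylide to an alkyne.

What has to be known before a barrier for this step can be quoted? The origin of the structures comes first: the saddle point and the minima on both sides were optimised at B3LYP-D3(BJ)/def2-SVP, and every other level in this text is a single point on those geometries. Three questions stay open. How high is the barrier at each level? What reaction energy does each level give? How large is each gap to the value at the geometry's own level?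

Unless something else is named, barriers are counted from the complex of the two partners and given in electronic energy, in the gas phase, at B3LYP-D3(BJ)/def2-SVP. The calculation finds for this step a barrier of 11.3 kcal/mol at B3LYP-D3(BJ)/def2-SVP in the gas phase, in electronic energy, above the complex of the two partners.

What happens when the basis set alone changes? One such level brings a barrier of 10.5 kcal/mol at B3LYP-D3(BJ)/6-31G(d)//B3LYP-D3(BJ)/def2-SVP in the gas phase, in electronic energy, above the complex of the two partners. The other brings a barrier of 11.9 kcal/mol at B3LYP-D3(BJ)/def2-TZVP//B3LYP-D3(BJ)/def2-SVP in the gas phase, in electronic energy, above the complex of the two partners. And with another functional on the basis set of the geometry? Here the step has a barrier of 9.6 kcal/mol at PBE0-D3(BJ)/def2-SVP//B3LYP-D3(BJ)/def2-SVP in the gas phase, in electronic energy, above the complex of the two partners. The remaining level changes functional and basis set both, and it gives a barrier of 14.6 kcal/mol at ωB97X-D/6-311+G(d,p)//B3LYP-D3(BJ)/def2-SVP in the gas phase, in electronic energy, above the complex of the two partners.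

Now the reaction energies, taken in the same order. The step comes with a -83.7 kcal/mol reaction energy at B3LYP-D3(BJ)/def2-SVP in the gas phase, in electronic energy, between the minima at the two ends of the path. The two levels with another basis set bring a -86.6 kcal/mol reaction energy at B3LYP-D3(BJ)/6-31G(d)//B3LYP-D3(BJ)/def2-SVP in the gas phase, in electronic energy, between the minima at the two ends of the path and a -79.4 kcal/mol reaction energy at B3LYP-D3(BJ)/def2-TZVP//B3LYP-D3(BJ)/def2-SVP in the gas phase, in electronic energy, between the minima at the two ends of the path. Another functional brings a -94.7 kcal/mol reaction energy at PBE0-D3(BJ)/def2-SVP//B3LYP-D3(BJ)/def2-SVP in the gas phase, in electronic energy, between the minima at the two ends of the path, and the remaining level brings a -88.8 kcal/mol reaction energy at ωB97X-D/6-311+G(d,p)//B3LYP-D3(BJ)/def2-SVP in the gas phase, in electronic energy, between the minima at the two ends of the path.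

That leaves the gaps between the barriers, level by level. On the basis-set side, going from B3LYP-D3(BJ)/def2-SVP to B3LYP-D3(BJ)/6-31G(d)//B3LYP-D3(BJ)/def2-SVP, in electronic energy in the gas phase, moves the barrier, counted from the complex of the two partners, by 0.8 kcal/mol: the two values count as about the same. For the other basis set, going from B3LYP-D3(BJ)/def2-SVP to B3LYP-D3(BJ)/def2-TZVP//B3LYP-D3(BJ)/def2-SVP, in electronic energy in the gas phase, moves the barrier, counted from the complex of the two partners, by 0.6 kcal/mol: the two values count as about the same. As for the other functional, going from B3LYP-D3(BJ)/def2-SVP to PBE0-D3(BJ)/def2-SVP//B3LYP-D3(BJ)/def2-SVP, in electronic energy in the gas phase, lowers the barrier, counted from the complex of the two partners, by 1.7 kcal/mol. Finally, going from B3LYP-D3(BJ)/def2-SVP to ωB97X-D/6-311+G(d,p)//B3LYP-D3(BJ)/def2-SVP, in electronic energy in the gas phase, raises the barrier, counted from the complex of the two partners, by 3.3 kcal/mol.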